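The question is how high the barrier of the reaction `C[C:8](c1ccccc1F)=[CH2:9].C[C:10](=[O:7])[O:5][OH:2]>>C[C@:8]1(c2ccccc2F)[CH2:9][O:2]1.C[C:10]([OH:7])=[O:5]` stands and what its transition state looks like.

Seeing the two structures, the forecaster reasoned that the methyl group and the aryl ring on C8 should make the double bond rich in electrons, so the electrophilic peroxide oxygen should attack it readily. The forecaster judged that the ortho fluorine should pull some density out of the ring and should matter only modestly for the barrier. The forecaster inferred a figure for the barrier in electronic energy from that image of a ready attack. Turning to the geometry, it expected an unsymmetrical transition state. The oxygen should sit closer to the terminal carbon C9, because the forecaster thought that a developing positive charge should spread from C8 onto the aryl and methyl groups. From this the forecaster inferred a length for the forming C9-O2 bond. The forecaster pictured the peroxide bond O2-O5 as stretched from its resting length and guessed a value for that as well. The forecaster reasoned that the step should release a great deal of energy because a weak peroxide bond would be lost. It argued that the forming bonds should still be long at the saddle point and that the peroxide bond should be only moderately extended. It concluded that the transition state would be early.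

Now to the answer. As drawn, from left to right, this step is an epoxidation of an alkene by a peracid (the Prilezhaev reaction). Partner A is `[CH2:9]=[C:8](C)c1ccccc1F`, which bears C8 and C9, and partner B is `C[C:10](=[O:7])[O:5][OH:2]`, which bears O2, H2, O5, O7 and C10. Read off the drawing, C8 carries the methyl group and the fluorinated ring, and C9 is the methylene end of the double bond. In partner B, O2 is the peroxide oxygen that bears H2, O5 is joined to the carbonyl carbon C10, and O7 is the carbonyl oxygen. As drawn, C9-O2, C8-O2 and H2-O7 form, while O2-H2 and O2-O5 break. C9-C8 drops to a single bond, C10-O7 drops to a single bond, and O5-C10 rises to a double bond. O2 ends up in the ring with C8 and C9, and H2 ends up on O7 of the acid.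

The saddle point between these two ends has a single imaginary frequency of 439i cm-1, and the path has a single stage. At the methylene end the optimised structure has C9-O2 measuring 1.95 Å at the transition state, on the way to C9-O2 measuring 1.42 Å at the product end of the path. The blind forecast of 2.02 Å for C9-O2 at the transition state was 0.07 Å too long, which counts as a hit. C9-O2 at the transition state, 1.95 Å, is shorter than C8-O2, 2.31 Å. For the peroxide bond the calculation pairs O2-O5 measuring 1.43 Å at the reactant end of the path with O2-O5 measuring 1.83 Å at the transition state. The forecast of 1.85 Å for O2-O5 was 0.02 Å too long, which counts as a hit. For the proton, H2-O7 at the transition state, 1.65 Å, is longer than O2-H2, 1.01 Å.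

Lengths give one view of the progress of each bond, and bond orders give another. By bond order is meant the Wiberg bond order in the IAO basis, by charge the IAO charge, at B3LYP-D3(BJ)/def2-SVP. For the two new carbon-oxygen bonds, the bond order of C9-O2 at the transition state, 0.38, is larger than that of C8-O2, 0.18. For the two bonds at O2 that break, the bond order of O2-O5 at the transition state, 0.51, is smaller than that of O2-H2, 0.72. Progress comes next: C9-O2 has covered 41% of the way to its product bond order at the transition state, and O2-O5 has covered 47% of the way to its product bond order. At the remaining bonds, C8-O2 has covered 20% of the way to its product bond order, and O2-H2 has covered 9% of the way to its product bond order. The several forming and breaking bonds have made 26% of their change in bond order on average. On where the saddle point stands along the path, the blind forecast that the transition state would be early holds: the transition state is early.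

As for the sequence, along the path C9-O2 changes before C8-O2, and along the path O2-H2 lags behind O2-O5. Along the path H2-O7 and O2-H2 change together. In the motion across the saddle point, of the stretching of the several forming and breaking bonds in the imaginary mode, C9-O2 makes up 46%. Charge moves between the two molecules as well: partner A has given up 0.33 e of charge at the transition state, and partner B has taken up 0.33 e of charge at the transition state. On the frontier orbitals, the gap from the HOMO of partner A to the LUMO of partner B at B3LYP-D3(BJ)/def2-SVP, 5.9 eV, is smaller than the gap from the HOMO of partner B to the LUMO of partner A at B3LYP-D3(BJ)/def2-SVP, 6.7 eV.

That leaves the energies. What follows is electronic energy at ωB97M-V/def2-TZVP on geometries from B3LYP-D3(BJ)/def2-SVP in the gas phase wherever nothing else is named, with each barrier counted from the separated molecules. For the whole step the calculation gives a -51.2 kcal/mol reaction energy in electronic energy between the separate, relaxed molecules of the two sides at ωB97M-V/def2-TZVP//B3LYP-D3(BJ)/def2-SVP in the gas phase. The same saddle point carries an 11.3 kcal/mol barrier in electronic energy above the separated molecules at B3LYP-D3(BJ)/def2-SVP in the gas phase. For the two partners, the 2.2 kcal/mol of electronic energy to distort partner A, the 25.9 kcal/mol of electronic energy to distort partner B and the electronic interaction energy of -16.8 kcal/mol between them add up to the barrier of 11.3 kcal/mol in electronic energy above the separated molecules at B3LYP-D3(BJ)/def2-SVP in the gas phase. The calculation's answer on the height of the step is a 24.3 kcal/mol barrier in electronic energy above the separated molecules at ωB97M-V/def2-TZVP//B3LYP-D3(BJ)/def2-SVP in the gas phase. The blind forecast of 15.0 kcal/mol for the barrier in electronic energy above the separated molecules at ωB97M-V/def2-TZVP//B3LYP-D3(BJ)/def2-SVP in the gas phase was 9.3 kcal/mol too low.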